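`CC[C@@:1]1(C2OCCO2)[CH2:6][C:5](=O)[O:8]1>>CC[C:1](C1OCCO1)=[CH2:6].O=[C:5]=[O:8]`

`CC[C@@:1]1(c2cc(F)cc(F)c2)[CH2:6][C:5](=O)[O:8]1>>CC[C:1](c1cc(F)cc(F)c1)=[CH2:6].O=[C:5]=[O:8]`

The two reactions drawn here belong to one class: read from left to right, each is a loss of carbon dioxide from a beta-lactone ([2+2] cycloreversion to an alkene).

Common to the 1,3-dioxolan-2-yl member and the 3,5-difluorophenyl member is a four-membered ring of C1, C6, C5 and O8. C1 is bonded to C6 and O8 within that ring, and C5, the carbonyl carbon, is bonded to C6 and O8. Outside the ring, C1 carries an ethyl group, and C6 is a methylene carbon.

The reaction is drawn alike for both members. Two ring bonds break, C6-C5 and C1-O8. C6-C1 rises to a double bond, and O8-C5 rises to a double bond.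

The one group that is changed sits directly on C1, an atom that gives up its bond to O8. In the 1,3-dioxolan-2-yl member this group is a five-membered ring holding two oxygen atoms, attached to C1 through the carbon between those oxygens. In the 3,5-difluorophenyl member it is a benzene ring with a fluorine atom at each of the two positions meta to the carbon attached to C1.

Each reaction gives two products. One is carbon dioxide, made up of C5, O8 and the carbonyl oxygen. The other is an alkene with C6 as its terminal methylene carbon and C1 as its second alkene carbon, and C1 there bears the ethyl group and the changed group.

Either member's barrier starts from the reactant at its lowest located minimum; all barriers here come from one level, B3LYP-D3(BJ)/def2-SVP, in the gas phase; both kinds of energy rest on the geometries computed at B3LYP-D3(BJ)/def2-SVP, and the harmonic frequencies are computed there too; at 1.0 kcal/mol or less a gap counts as too close to call; a free energy here means 298.15 K and an ideal gas at 1 atm for every molecule.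

In electronic energy one finds a barrier of 35.1 kcal/mol for the 1,3-dioxolan-2-yl member and of 34.0 kcal/mol for the 3,5-difluorophenyl member; the 3,5-difluorophenyl member's is the lower by 1.1 kcal/mol.

For the 1,3-dioxolan-2-yl member the barrier in free energy is 32.1 kcal/mol, for the 3,5-difluorophenyl member it is 30.6 kcal/mol; between the two lies a gap of 1.5 kcal/mol, the 3,5-difluorophenyl member being the lower.

The barriers move by -3.0 kcal/mol for the 1,3-dioxolan-2-yl member and by -3.4 kcal/mol for the 3,5-difluorophenyl member between electronic energy and free energy; the gap between the two, counted as the 3,5-difluorophenyl member's barrier less the 1,3-dioxolan-2-yl member's, changes from -1.1 kcal/mol to -1.5 kcal/mol, by 0.4 kcal/mol.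

With 196 pairs of 106 reactions of this class counted, 3.1 kcal/mol is the median size of a barrier's move and 0.3 kcal/mol that of a gap's; eight of ten gaps move by 0.7 kcal/mol or less; where the gap is called in electronic energy, in 151 pairs, the order holds in free energy in 142, turns in none and is too close to call in 9; the count holds this pair too.

As for a further pair of this class, the estimate of the gap in free energy is the gap in electronic energy, to within 0.7 kcal/mol in eight cases of ten; the barriers themselves move at least twice as far: 3.1 kcal/mol in the median against 0.3 kcal/mol; what is counted is how the change of the kind of energy carries through a pair, not the error of the harmonic treatment.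

This pair's own move of the gap, 0.4 kcal/mol, lies within the 0.7 kcal/mol of eight in ten; the order of the two holds, with the 3,5-difluorophenyl member the lower in electronic energy as in free energy.

How often such an estimate holds was counted on some computed cases of the class; for further cases it may hold less often.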